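How far along its path does the saddle point of this step lie, and does it stand where the other steps of its class stand?

Begin at the reactant end of the path, before any bond has started to change. The step as drawn runs `CC(=O)N(C)[C:5](=[CH2:8])[CH-:1][N+:6](C)=[CH2:7]>>CC(=O)N(C)[C:5]1=[CH:1][N:6](C)[CH2:7][CH2:8]1`. The step drawn here, read from left to right, is a 1,5-electrocyclisation of a C-vinyl azomethine ylide.

Take the reactant atom by atom. The reacting atoms form an open chain of five: C8, C5, C1, N6 and C7, in that order. C8 is a methylene end, joined by a double bond to C5. C5 is joined by a single bond to C1, and C1, which carries one hydrogen, has a formal negative charge. C1 is joined by a single bond to N6, which has a formal positive charge. N6 is joined by a double bond to C7, the second methylene end.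

Now look at what sits on these atoms. C5 bears an amide nitrogen, and that nitrogen carries a methyl group and an acetyl group. N6 bears a methyl group of its own. C1, C7 and C8 bear hydrogens alone.

Next, read across the arrow to the product. The two methylene ends are joined: C7-C8 is the new bond, and it is the one bond that forms. The product holds a ring of five atoms: C5, C1, N6, C7 and C8. The other changes are changes of order, and none of them breaks a bond outright. C1-C5 rises to a double bond. N6-C7 drops to a single bond. C5-C8 drops to a single bond. The formal charges on C1 and N6 are gone, and the product as drawn carries none. The substituents stay in place: the amide nitrogen with its methyl and acetyl groups remains on C5, the methyl group remains on N6, and C1 still carries its one hydrogen. C7 and C8 are now ring methylene carbons, each bonded to the other.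

A bond's progress is the share made of its change in Wiberg bond order from end to end of the path; the energies, electronic, in the gas phase, at B3LYP-D3(BJ)/def2-SVP, count from the minimum at the reactant end of the path. 9.4 kcal/mol is the barrier, -37.2 kcal/mol the reaction energy. The saddle point in numbers: C7-C8 2.45 Å (bond order 0.44). The forming bond has come 32% of its way at the saddle point; the 95 steps of its class computed alike show a median of 31%, eight of ten between 30% and 33%: this step lies at the upper edge of that span, within a point of its end. Cut in two at their median reaction energy, -40.9 kcal/mol, these steps stand so: the more downhill half has its saddle points at a median of 31%, the other half at 32%: within a point of each other: in this class the two halves do not part; this step is of the less downhill half. Beside two other classes computed alike, from the most downhill on, each with its median reaction energy and the median of how far the bonds have come at its saddle points: this step's own class, 95 steps: -40.9 kcal/mol, 31%; 103 steps of the kind a Wolff rearrangement: -23.2 kcal/mol, 40%; 509 steps of the kind a Cope rearrangement: -2.0 kcal/mol, 49%. In this step's class the bonds have come within 2 points of the class's median in eight of ten or more of the steps: so much to allow for on a next step of the class. At the more reliable ωB97M-V/def2-TZVP the median reaction energy for the Wolff rearrangement would be about -33 kcal/mol in place of -23.2 kcal/mol.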